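Take the ring of five atoms in which the bonds of this step change, and read it off the drawing: `C/[N:7]=[N+:2](\C)[N-:8]C(=O)C(F)(F)F.c1cncc([C:5]#[CH:1])c1>>C[N:7]1[N:2](C)[N:8](C(=O)C(F)(F)F)[C:5](c2cccnc2)=[CH:1]1`. The step drawn here, read from left to right, is a 1,3-dipolar cycloaddition of an azimine to an alkyne.

What do you see on the left? One molecule, `C/[N:7]=[N+:2](\C)[N-:8]C(=O)C(F)(F)F`, is a chain of three nitrogens. N7 carries a methyl group and is drawn with a double bond to N2. N2 carries the second methyl group and a formal positive charge. N8 carries the formal negative charge and the carbonyl group with its trifluoromethyl group. The other molecule, `[CH:1]#[C:5]c1cccnc1`, is a pyridine ring with an alkyne on it: C5 is the alkyne carbon joined to the ring, and C1 is the terminal carbon with its hydrogen.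

Now the right side, `C[N:7]1[CH:1]=[C:5](c2cccnc2)[N:8](C(=O)C(F)(F)F)[N:2]1C`. What has to happen to get there? Two new bonds form, N7-C1 and N8-C5, and these close the ring. N7-N2 drops to a single bond. C1-C5, drawn as a triple bond on the left, is drawn as a double bond on the right. The formal charges on N2 and N8 are gone.

What is still open? How high is the barrier between the two sides? Where on the path does the transition state lie? How many stages does the path have? And how far down does the product end lie?

To follow the path you need a convention: barriers are counted from the complex of the two partners; unless something else is named they are given in electronic energy, in the gas phase, at B3LYP-D3(BJ)/def2-SVP. For the bonds, the bond orders are of Wiberg's kind, in the IAO basis and the charges are IAO charges.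

Keep your eye on two pairs of atoms, N7 with C1 and N8 with C5: these are the gaps that the new bonds have to span. Where do the two pairs stand at the opening of our stretch of path? 2% into the stretch of the path in which the bonds change, the electronic energy at B3LYP-D3(BJ)/def2-SVP in the gas phase stands at 7.5 kcal/mol above the complex of the two partners; N7-C1 is 2.47 Å long (bond order 0.08), N8-C5 is 2.74 Å long (0.04).

Next, the saddle point. Where is it? The transition state lies at 39% of the stretch of the path in which the bonds change. Is that early or late? Judged by how far the bond changes have come, the transition state is early. And how high is it? The saddle point stands at a barrier in electronic energy above the complex of the two partners at B3LYP-D3(BJ)/def2-SVP in the gas phase that comes to 14.3 kcal/mol. Right beside it goes a barrier in electronic energy above the complex of the two partners at ωB97M-V/def2-TZVP//B3LYP-D3(BJ)/def2-SVP in the gas phase that comes to 19.2 kcal/mol. How many stages are there? The path has a single stage.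

Go back to the ring now and look at it past the transition state. What do the two gaps look like there? Check each length against its bond order as you read. 76% into the stretch of the path in which the bonds change, the electronic energy at B3LYP-D3(BJ)/def2-SVP in the gas phase stands at 7.7 kcal/mol below the complex of the two partners; N7-C1 is 1.49 Å long (bond order 1.01), N8-C5 is 2.00 Å long (0.60). At 76% of that stretch the path is not yet at its end: the energy there lies 47.2 kcal/mol above the minimum at the product end of the path. The calculation gives a reaction energy of -54.9 kcal/mol in electronic energy between the minima at the two ends of the path at B3LYP-D3(BJ)/def2-SVP in the gas phase.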